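Look at the two molecules before anything else. The diene `[CH2:3]=[CH:1]/[CH:9]=[CH:4]/Br` is a chain of four carbons, C3, C1, C9 and C4, and C4 bears a bromine. The other partner, `O=C1CC[CH:5]=[C:2]1Br`, is a five-membered ring ketone; its ring double bond joins C5 and C2, and C2 carries a bromine and sits next to the carbonyl carbon. What must happen? C3-C5 forms and C4-C2 forms. C3-C1, C9-C4 and C5-C2 each drop to a single bond, while C1-C9 rises to a double bond. The product is `O=C1CC[C@H]2CC=C[C@H](Br)[C@@]12Br`, a new six-membered ring fused to the old five-membered one, with the two bromines on neighbouring carbons. At the exo transition state the reacting atoms form a ring of six.

How high would you put the barrier from the drawings alone? The forecaster reasoned that the carbonyl next to the ring double bond should help the addition. It thought that the diene would pay a price to reach the s-cis shape, and that the closing of C4-C2 would bring two large halogens near each other. It therefore expected a climb somewhat above that of an unsubstituted pair. For the reaction energy, the forecaster reasoned that trading two pi bonds for two sigma bonds should release a lot, and that the neighbouring bromines, the carbon without hydrogen and the fused frame should take something off that.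

You need a convention now: what follows is electronic energy at ωB97M-V/def2-TZVP on geometries from B3LYP-D3(BJ)/def2-SVP in the gas phase wherever nothing else is named, with each barrier counted from the separated molecules. For this saddle point the calculation gives a 21.6 kcal/mol barrier in electronic energy above the separated molecules at ωB97M-V/def2-TZVP//B3LYP-D3(BJ)/def2-SVP in the gas phase. The blind forecast of 22.0 kcal/mol for the barrier in electronic energy above the separated molecules at ωB97M-V/def2-TZVP//B3LYP-D3(BJ)/def2-SVP in the gas phase was 0.4 kcal/mol too high, which counts as a hit. Across the whole step it finds a -42.7 kcal/mol reaction energy in electronic energy between the separate, relaxed molecules of the two sides at ωB97M-V/def2-TZVP//B3LYP-D3(BJ)/def2-SVP in the gas phase. On that quantity, the blind forecast of -33.0 kcal/mol for the reaction energy in electronic energy between the separate, relaxed molecules of the two sides at ωB97M-V/def2-TZVP//B3LYP-D3(BJ)/def2-SVP in the gas phase was 9.7 kcal/mol too high.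

Is that number the barrier? It is one of them. Change the kind of energy step by step. With vibrations at rest included, going from electronic energy to electronic energy with zero-point energy at B3LYP-D3(BJ)/def2-SVP in the gas phase raises the barrier, counted from the separated molecules, by 1.8 kcal/mol. One rung on, going from electronic energy to enthalpy at B3LYP-D3(BJ)/def2-SVP in the gas phase moves the barrier, counted from the separated molecules, by 1.0 kcal/mol, which counts as about the same. Another rung on, going from electronic energy to free energy (harmonic, 1 atm) at B3LYP-D3(BJ)/def2-SVP in the gas phase raises the barrier, counted from the separated molecules, by 15.7 kcal/mol. The standard state fixes the concentration or pressure at which every species is counted, and for dissolved species the usual choice is one mole per litre. With that state and the low modes treated after Grimme, you have a 36.1 kcal/mol barrier in free energy (low modes after Grimme, 1 M) above the separated molecules at ωB97M-V/def2-TZVP//B3LYP-D3(BJ)/def2-SVP in the gas phase.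

From where do you count? The two partners can form a complex, and from there the same saddle point shows a 24.9 kcal/mol barrier in electronic energy above the complex of the two partners at ωB97M-V/def2-TZVP//B3LYP-D3(BJ)/def2-SVP in the gas phase.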